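`[H]/[N:4]=[N+:5](/[C-:1]=C)[C:9](=C)C`

Notes to self on this shift. C1-C9 forms and C9-N5 breaks; those are the two bonds as drawn. The whole step is `[H]/[N:4]=[N+:5](/[C-:1]=C)[C:9](=C)C>>[H]/[N:4]=[N:5]/[C:1](=C)[C:9](=C)C`.

Reading the reactant `[H]/[N:4]=[N+:5](/[C-:1]=C)[C:9](=C)C`: N5 carries the formal positive charge and holds three partners, namely N4, C1 and C9. C1 is the carbon with the formal negative charge, and it is also one end of a terminal alkene. C9 is the central carbon of the isopropenyl group, with a methyl group and a methylene end on it. In the product `[H]/[N:4]=[N:5]/[C:1](=C)[C:9](=C)C` both formal charges are gone. The isopropenyl group now hangs on C1, and N5 keeps only N4 and C1 as partners. So the group moves from N5 to the neighbouring atom C1. At the saddle point C1, N5 and C9 form a three-membered ring of reacting atoms, while N4 stands outside that ring.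

The geometries of the saddle point and of the minima on both sides come from B3LYP-D3(BJ)/def2-SVP; the other levels are single points on those structures.

Questions to keep open. How high is the climb for moving a carbon group between two adjacent atoms? What does each of the other levels say about the same saddle point? And by how much does each number differ from that of the geometry's own level?

Convention for these notes: energies are given in electronic energy at B3LYP-D3(BJ)/def2-SVP in the gas phase, unless something else is named, and a barrier is counted from the minimum at the reactant end of the path.

Barriers, one level after another: keeping the structures of the saddle point and of the minima on both sides as B3LYP-D3(BJ)/def2-SVP gave them, the barrier in electronic energy above the minimum at the reactant end of the path in the gas phase is 30.7 kcal/mol at B3LYP-D3(BJ)/def2-SVP, 30.0 kcal/mol at B3LYP/def2-SVP, 30.9 kcal/mol at M06-2X/def2-TZVP and 32.1 kcal/mol at ωB97M-V/def2-TZVP.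

Now the reaction energies, in the same order of levels. The geometry's own level yields a reaction energy in electronic energy between the minima at the two ends of the path at B3LYP-D3(BJ)/def2-SVP in the gas phase that comes to -45.5 kcal/mol. With the dispersion term left off, the computed value is a reaction energy in electronic energy between the minima at the two ends of the path at B3LYP/def2-SVP//B3LYP-D3(BJ)/def2-SVP in the gas phase that comes to -45.3 kcal/mol. Next comes a reaction energy in electronic energy between the minima at the two ends of the path at M06-2X/def2-TZVP//B3LYP-D3(BJ)/def2-SVP in the gas phase that comes to -48.6 kcal/mol. The fourth entry is a reaction energy in electronic energy between the minima at the two ends of the path at ωB97M-V/def2-TZVP//B3LYP-D3(BJ)/def2-SVP in the gas phase that comes to -50.1 kcal/mol.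

Then the shifts of the barrier against the geometry's own level. For the dispersion term: at B3LYP-D3(BJ)/def2-SVP, in electronic energy, the D3(BJ) dispersion term moves the barrier, counted from the minimum at the reactant end of the path, by 0.6 kcal/mol, which counts as about the same. For the next level, in electronic energy in the gas phase, the change from B3LYP-D3(BJ)/def2-SVP to M06-2X/def2-TZVP//B3LYP-D3(BJ)/def2-SVP moves the barrier, counted from the minimum at the reactant end of the path, by 0.2 kcal/mol, which counts as about the same. And for the remaining level, in electronic energy in the gas phase, the change from B3LYP-D3(BJ)/def2-SVP to ωB97M-V/def2-TZVP//B3LYP-D3(BJ)/def2-SVP raises the barrier, counted from the minimum at the reactant end of the path, by 1.5 kcal/mol.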